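Given `C1OCC12[NH:6][CH2:3]2>>C1OCC12[NH2+:6][CH-:3]2`, with N6-H3 to be made and C3-H3 to be broken, how high is the barrier of this step, and how far can its value shift with the kind of energy it is quoted in?

The class of this step gathers steps that start from one molecule, drawn from two public data sets and recomputed at one level, in each of which, as here, a hydrogen-nitrogen bond forms and a carbon-hydrogen bond breaks. The sorting looks at the changing bonds and at which of them share an atom, at nothing beyond in the molecule; the members hold up to 9 non-hydrogen atoms.

Start with the reactant, which is a spiro compound: one carbon atom, unlabelled in the drawing, belongs to two rings. The three-membered ring holds that spiro carbon, N6 and C3. The four-membered ring holds the spiro carbon, two methylene carbons and an oxygen atom, and the oxygen stands opposite the spiro carbon. N6 is an amine nitrogen with one hydrogen, bonded to C3 and to the spiro carbon. C3 is a methylene carbon, bonded to N6 and to the spiro carbon, and H3 is one of its two hydrogens. The reactant carries no formal charge on any atom.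

C3-H3 breaks and N6-H3 forms, and the two atoms that exchange H3 are bonded directly to each other in the three-membered ring. In the product, N6 bears two hydrogens, the former H3 among them, and a formal positive charge. C3 bears one hydrogen and a formal negative charge. The two opposite charges stand on neighbouring atoms of one molecule, which has no net charge.

In this class one molecule passes through the saddle point; its barriers here are measured from the minimum at the reactant end of the path, at B3LYP-D3(BJ)/def2-SVP, on that level's own geometries and harmonic frequencies, the gas ideal at 1 atm, 298.15 K. To the electronic barrier are added the changes in zero-point energy and thermal enthalpy and the entropy term, which is minus the temperature times the change in entropy. A correction of -3.6 kcal/mol leads from this step's barrier of 67.0 kcal/mol in electronic energy to 63.4 kcal/mol in free energy. Over 197 counted steps of the class: a median correction of -3.7 kcal/mol, -4.4 kcal/mol to -3.0 kcal/mol for four in five; this step's correction lies inside that range. Taking 3.7 kcal/mol off the electronic barrier of each of these steps gave the one in free energy to within 0.7 kcal/mol in at least four cases in five: the margin to keep. The rule's answer for this step is 63.3 kcal/mol, the calculated barrier 63.4 kcal/mol; they part by 0.1 kcal/mol: inside the margin.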